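Take the two molecules as drawn, and look at what stands beside the reacting atoms. In `CC(C)(C)[CH:6]=[C:7]=O` a tert-butyl group sits on C6, and the neighbouring atom C7 bears the only oxygen of the molecule. In `CC(C)[CH:8]=[O:5]` an isopropyl group sits on C8, the carbonyl carbon, and O5 is the carbonyl oxygen. What do you get from them? Here is the whole reaction: `CC(C)(C)[CH:6]=[C:7]=O.CC(C)[CH:8]=[O:5]>>CC(C)[C@H:8]1[C@H:6](C(C)(C)C)[C:7](=O)[O:5]1`.

The step drawn here, read from left to right, is a [2+2] cycloaddition of a ketene with a carbonyl compound to a beta-lactone.

You can count the changes yourself. Two bonds form, C6-C8 and C7-O5. C6-C7 drops to a single bond, and so does C8-O5. The product carries a four-membered ring.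

Now for the questions. How high is the pass between the two sides? And how many different numbers can you correctly call its height?

First, fix the convention. Barriers are counted from the separated molecules; unless something else is named they are given in electronic energy, in the gas phase, at ωB97M-V/def2-TZVP//B3LYP-D3(BJ)/def2-SVP. For this step the calculation finds a barrier in electronic energy above the separated molecules at ωB97M-V/def2-TZVP//B3LYP-D3(BJ)/def2-SVP in the gas phase that comes to 22.3 kcal/mol.

Now walk up the kinds of energy. Zero-point energy is the vibrational energy that a molecule keeps even in its lowest vibrational state. With that term included, the calculation arrives at a barrier in electronic energy with zero-point energy above the separated molecules at ωB97M-V/def2-TZVP//B3LYP-D3(BJ)/def2-SVP in the gas phase that comes to 23.9 kcal/mol. What comes next? The calculation offers a barrier in enthalpy above the separated molecules at ωB97M-V/def2-TZVP//B3LYP-D3(BJ)/def2-SVP in the gas phase that comes to 23.4 kcal/mol. And the next rung of the ladder? Here you meet a barrier in free energy (harmonic, 1 atm) above the separated molecules at ωB97M-V/def2-TZVP//B3LYP-D3(BJ)/def2-SVP in the gas phase that comes to 36.5 kcal/mol. Change the treatment of the low modes, and the figure is a barrier in free energy (low modes after Grimme, 1 atm) above the separated molecules at ωB97M-V/def2-TZVP//B3LYP-D3(BJ)/def2-SVP in the gas phase that comes to 37.4 kcal/mol. What of the standard state? The harmonic treatment brings a barrier in free energy (harmonic, 1 M) above the separated molecules at ωB97M-V/def2-TZVP//B3LYP-D3(BJ)/def2-SVP in the gas phase that comes to 34.6 kcal/mol. The treatment of the low modes, on that same state, brings a barrier in free energy (low modes after Grimme, 1 M) above the separated molecules at ωB97M-V/def2-TZVP//B3LYP-D3(BJ)/def2-SVP in the gas phase that comes to 35.5 kcal/mol.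

What about the method? Keeping the structures of the saddle point and of the minima on both sides as B3LYP-D3(BJ)/def2-SVP gave them, the barrier in electronic energy above the separated molecules in the gas phase is 18.8 kcal/mol at B3LYP-D3(BJ)/def2-SVP, 21.4 kcal/mol at B3LYP-D3(BJ)/def2-TZVP, 24.1 kcal/mol at M06-2X/6-311+G(d,p), 22.1 kcal/mol at ωB97X-D/def2-SVP and 22.3 kcal/mol at ωB97M-V/def2-TZVP. Take the comparisons one at a time. Set against B3LYP-D3(BJ)/def2-SVP, B3LYP-D3(BJ)/def2-TZVP//B3LYP-D3(BJ)/def2-SVP raises the barrier, counted from the separated molecules, by 2.5 kcal/mol, both in electronic energy in the gas phase. Next, set against B3LYP-D3(BJ)/def2-SVP, M06-2X/6-311+G(d,p)//B3LYP-D3(BJ)/def2-SVP raises the barrier, counted from the separated molecules, by 5.2 kcal/mol, both in electronic energy in the gas phase. And for the third comparison, set against B3LYP-D3(BJ)/def2-SVP, ωB97X-D/def2-SVP//B3LYP-D3(BJ)/def2-SVP raises the barrier, counted from the separated molecules, by 3.3 kcal/mol, both in electronic energy in the gas phase.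

Does the medium matter? Start with acetonitrile, where going from the gas phase to a conductor-like polarizable continuum model of acetonitrile at B3LYP-D3(BJ)/def2-SVP, in electronic energy, moves the barrier, counted from the separated molecules, by 0.3 kcal/mol, which counts as about the same. With the second model, going from the gas phase to the SMD (solvation model based on density) continuum model of acetonitrile at B3LYP-D3(BJ)/def2-SVP, in electronic energy, moves the barrier, counted from the separated molecules, by 0.2 kcal/mol, which counts as about the same. Now take toluene, where going from the gas phase to a conductor-like polarizable continuum model of toluene at B3LYP-D3(BJ)/def2-SVP, in electronic energy, moves the barrier, counted from the separated molecules, by 0.2 kcal/mol, which counts as about the same. With the second model again, going from the gas phase to the SMD (solvation model based on density) continuum model of toluene at B3LYP-D3(BJ)/def2-SVP, in electronic energy, moves the barrier, counted from the separated molecules, by 0.6 kcal/mol, which counts as about the same.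

Where does the step lead? It leads to the beta-lactone, with a reaction energy of -32.8 kcal/mol in electronic energy between the minima at the two ends of the path at ωB97M-V/def2-TZVP//B3LYP-D3(BJ)/def2-SVP in the gas phase. The second figure for the same path is a reaction energy of -31.0 kcal/mol in electronic energy between the minima at the two ends of the path at B3LYP-D3(BJ)/def2-SVP in the gas phase.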